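Look at the bonds that have to be made and broken in `COC(=O)C[S:2]C.C1CC1[C:4](=[O:6])[O:3][OH:7]>>COC(=O)C[S@:2](C)=[O:7].C1CC1[C:4]([OH:6])=[O:3]`: S2-O7 and H7-O6 form, and O7-H7 and O7-O3 break. The step drawn here, read from left to right, is an oxidation of a sulfide or thiophene at sulfur by a peracid.

What are the two molecules? The sulfide `COC(=O)C[S:2]C` is a small open chain. Its sulfur, S2, carries two carbon groups: a methyl group on one side and, on the other, a methylene joined to a methyl ester group. The peracid `[O:6]=[C:4]([O:3][OH:7])C1CC1` has a three-membered carbon ring attached to its carbonyl carbon, C4. What does C4 bear? Three things: that ring, O6 by a double bond, and O3 by a single bond. From C4 the chain runs through O3 and O7 to H7, and O7 is the end of the peroxy group.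

Which atom changes partners? You can see that it is O7: it parts from O3 and from H7, and it bonds to S2. H7 stays within the peracid's own atoms, passing to O6. And what happens at the carbon? O3-C4 rises to a double bond, and C4-O6 drops to a single bond.

What is new in the products? In `COC(=O)C[S@:2](C)=[O:7]`, S2 has a double bond to O7 beside its two carbon groups, and the structure is drawn with a defined configuration at sulfur. In `[O:3]=[C:4]([OH:6])C1CC1`, you have a carboxylic acid: C4 bears O3 as its carbonyl oxygen and O6 as its hydroxyl oxygen, with the former H7 on O6.

On geometries from B3LYP-D3(BJ)/def2-SVP throughout: electronic energies in the gas phase, with barriers from the separated molecules. From B3LYP-D3(BJ)/def2-SVP to ωB97M-V/def2-TZVP this step's barrier goes from 2.3 kcal/mol to 14.6 kcal/mol: by +12.3 kcal/mol. Eight of ten of the 68 steps of its class computed alike show a move between +9.8 kcal/mol and +12.3 kcal/mol, with a median of +10.6 kcal/mol: this step lies at the upper edge of that span. The barrier at B3LYP-D3(BJ)/def2-SVP with the class's median added came within 1.7 kcal/mol of the barrier at ωB97M-V/def2-TZVP in eight of ten or more of these steps: allow for as much on a next step of the class. This step's own sum, 12.9 kcal/mol, misses its barrier at ωB97M-V/def2-TZVP by 1.7 kcal/mol: within the allowance; with nothing added the two barriers lie 12.3 kcal/mol apart; this step is one of the 68 steps counted.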